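The forecaster had the drawn structures, the bonds that change, the level and the medium; it had no number from the calculation, neither an energy nor a length. The step in front of it was this: `C[C:6](C(F)F)=[CH2:7].N#Cc1cccc([C:4](=[O:2])[O:9][OH:1])c1>>C[C@@:6]1(C(F)F)[CH2:7][O:1]1.N#Cc1cccc([C:4]([OH:2])=[O:9])c1`. As drawn, from left to right, this step is an epoxidation of an alkene by a peracid (the Prilezhaev reaction). Partner A is `[CH2:7]=[C:6](C)C(F)F`, which bears C6 and C7, and partner B is `N#Cc1cccc([C:4](=[O:2])[O:9][OH:1])c1`, which bears O1, O2, H1, C4 and O9.

In partner A, C6 carries a methyl group and a difluoromethyl group and is doubly bonded to C7, a methylene end. In partner B, C4 bears the carbonyl oxygen O2 and also O9, O9 is bonded to O1, and O1 carries H1; a cyano group stands on the benzene ring. Across the step C7-O1, C6-O1 and H1-O2 form, while O1-H1 and O1-O9 break.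

What should such a pair do? The forecaster reasoned that the difluoromethyl group on C6 would draw electron density from the double bond. That should make the alkene a weaker nucleophile and push the barrier up. The forecaster reasoned that the cyano group would make O1 more electrophilic. That group should also stabilise the departing fragment and bring the barrier down again in part. The forecaster expected a barrier a little above that of a plain alkene. It expected O1-O9 to lengthen clearly at the transition state. It expected the shift of H1 to trail, with O1-H1 left close to its starting length. The forecaster judged that the transition state would be central and neither reactant-like nor product-like.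

How high is the step? Unless something else is named, an energy here is a free energy (harmonic, 1 M) at ωB97M-V/def2-TZVP on geometries from B3LYP-D3(BJ)/def2-SVP in the gas phase and a barrier is counted from the complex of the two partners. The whole step carries a -53.2 kcal/mol reaction energy at ωB97M-V/def2-TZVP//B3LYP-D3(BJ)/def2-SVP in the gas phase, in free energy (harmonic, 1 M), between the minima at the two ends of the path. The climb to the saddle point comes out as a 28.3 kcal/mol barrier at ωB97M-V/def2-TZVP//B3LYP-D3(BJ)/def2-SVP in the gas phase, in free energy (harmonic, 1 M), above the complex of the two partners. The blind forecast of 21.0 kcal/mol for the barrier in free energy (harmonic, 1 M) above the complex of the two partners at ωB97M-V/def2-TZVP//B3LYP-D3(BJ)/def2-SVP in the gas phase was 7.3 kcal/mol too low.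

Now the peroxide bond. Partner B enters the path with O1-O9 measuring 1.42 Å at the reactant end of the path, and the optimised saddle point has O1-O9 measuring 1.83 Å at the transition state. The forecast of 1.90 Å for O1-O9 was 0.07 Å too long, which counts as a hit.

What happens at the hydrogen? The calculation has O1-H1 measuring 0.99 Å at the reactant end of the path and then O1-H1 measuring 1.02 Å at the transition state. The forecast of 1.02 Å for O1-H1 was exactly right, which counts as a hit. The hydrogen's new partner is O2, and O1-H1 at the transition state, 1.02 Å, is shorter than H1-O2, 1.60 Å. The finished product has H1-O2 measuring 0.99 Å at the product end of the path.

What of the two new carbon-oxygen bonds? C7-O1 at the transition state, 2.06 Å, and C6-O1, 2.08 Å, are about the same. The ring in the product has C7-O1 measuring 1.43 Å at the product end of the path and C6-O1 measuring 1.44 Å.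

In which direction does charge travel between the partners? Two orbital gaps can be set side by side. The gap from the HOMO of partner B to the LUMO of partner A at B3LYP-D3(BJ)/def2-SVP, 7.6 eV, is larger than the gap from the HOMO of partner A to the LUMO of partner B at B3LYP-D3(BJ)/def2-SVP, 5.1 eV. Charges are IAO charges and bond orders are Wiberg bond orders in the IAO basis, at B3LYP-D3(BJ)/def2-SVP. Partner A has given up 0.32 e of charge at the transition state, and partner B has taken up 0.32 e of charge at the transition state. A look at one atom of partner B finds O9 with a charge of -0.15 e at the reactant end of the path and O9 with a charge of -0.34 e at the transition state.

How far has each bond come at the saddle point? In the drawn products C7-C6 drops to a single bond, O9-C4 gains double-bond character and C4-O2 drops to a single bond. The saddle point has a C7-C6 bond order of 1.50 at the transition state, an O9-C4 bond order of 1.31 and a C4-O2 bond order of 1.55. The bond order of O1-H1 at the transition state, 0.70, is larger than that of O1-O9, 0.52. For the new carbon-oxygen bonds, C7-O1 has made 35% of its change in bond order at the transition state, and C6-O1 has made 31% of its change in bond order. On the peroxide bond, O1-O9 has made 46% of its change in bond order. O1-H1 has made 12% of its change in bond order, and H1-O2 has made 14% of its change in bond order. Along the path H1-O2 and O1-H1 change together. The path runs in one stage, and on average the several forming and breaking bonds stand at 28% of their change in bond order at the transition state. The blind forecast that the transition state would be central does not hold: this is an early transition state.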